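Which bonds change in the rearrangement `c1ccc(Oc2ccc[c:3]([N+:2]#[C-:1])c2)cc1>>c1ccc(Oc2ccc[c:3]([C:1]#[N:2])c2)cc1`, and how high is its barrier? The bond C3-C1 must form and the bond C3-N2 must break. Those are the sole changes of connectivity: one bond forms, one bond breaks, and no atom enters or leaves. C3 is a ring carbon, and on the left it carries the isocyano group through N2, with C1 at the outer end. On the right the same ring carbon carries the cyano group through C1, with N2 at the outer end. The group has therefore turned end for end on C3. Counting neighbours gives the same result: C3 has two ring neighbours and one further neighbour on each side of the arrow, N2 goes from two neighbours to one, and C1 goes from one neighbour to two. C1 and N2 are joined by a triple bond in both drawings. The formal charges, plus on N2 and minus on C1, stand on the left alone, and the right side is drawn with none. The rest of the molecule is the same in both drawings. It has two six-membered rings joined through one ether oxygen. On the ring that carries the group, the oxygen stands meta to it, with one ring carbon between the two substituted positions. The other ring is a plain phenyl group. The ether oxygen keeps both its bonds to carbon, and neither ring changes its bonds. The step is therefore an isomerisation, with every difference confined to C3 and the two atoms of the group. What remains to be found is the height of the path between the two drawn ends.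

No structure was relaxed in a solvent: each number there rests on single points at the gas-phase geometries and is set against the gas phase; energies are electronic, at B3LYP-D3(BJ)/def2-SVP, the barrier counted from the minimum at the reactant end of the path; 0.5 kcal/mol or less counts as about the same. For the path from `[C-:1]#[N+:2][c:3]1cccc(Oc2ccccc2)c1` to `[N:2]#[C:1][c:3]1cccc(Oc2ccccc2)c1`, the calculation finds a barrier of 42.2 kcal/mol in the gas phase. In acetonitrile the conductor-like model raises the barrier by 0.2 kcal/mol and SMD lowers it by 0.6 kcal/mol: the first counts as about the same as in the gas phase. In toluene the conductor-like model raises the barrier by 0.1 kcal/mol and SMD lowers it by 0.4 kcal/mol: both count as about the same as in the gas phase. Acetonitrile and toluene leave the barrier about where the other does, 0.1 kcal/mol apart, both in the conductor-like model. Charges are IAO charges. The labelled atoms are C1 and N2 of the isocyano group and the ring carbon C3 that carries it, and at them C3-C1 forms and C3-N2 breaks. At the transition state the labelled atoms bear about as much charge, signs aside, as at the reactant end of the path. Take 100 steps computed alike whose labelled atoms bear about as much charge, signs aside, at the transition state: acetonitrile in the conductor-like model lowers the barrier in 51 of them, leaves it about the same in 33 and raises it in 16; this step is among the 33 with about the same barrier; in SMD acetonitrile lowers this step's barrier.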